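Let us start with the molecule as drawn, `C=N[O:2][CH2:6][O:8][C:3](=C)N`. In the middle sits the methylene carbon C6, held between two oxygens. O2 on one side carries the nitrogen of a methylene imine group. O8 on the other side is bonded to C3, and C3 is a vinylic carbon that bears an amino group and a terminal methylene group. We have a chain O2, C6, O8, C3, with a nitrogen next to O2 and a nitrogen on C3.

Now the products, `[CH2:6]=[O:8]` and `C=N[O:2][C:3](=C)N`. The methylene carbon leaves with O8 as formaldehyde. For that, C6-O2 breaks and C3-O8 breaks, while C6-O8 rises to a double bond. What remains of the chain is stitched up again: C3-O2 forms, and the oxime oxygen now sits directly on the carbon with the amino group. One bond forms and two bonds break, all in the same step. At the saddle point the reacting atoms O2, C6, O8 and C3 form a ring of four atoms.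

The saddle point and the minima on both sides of it are optimised at B3LYP-D3(BJ)/def2-SVP, and every other level we write on the board is a single point on those geometries. What do we want to know? How high is the climb through this four-membered arrangement? How far apart do the four levels place it? And what does the dispersion term do to it?

Here we need a convention for the board: energies are given in electronic energy at B3LYP-D3(BJ)/def2-SVP in the gas phase, unless something else is named, and a barrier is counted from the minimum at the reactant end of the path.

For the barriers we take the levels one after another, and on the geometries optimised at B3LYP-D3(BJ)/def2-SVP, the saddle point's and those of the minima on both sides, the barrier in electronic energy above the minimum at the reactant end of the path in the gas phase comes to 67.5 kcal/mol at B3LYP-D3(BJ)/def2-SVP, 68.9 kcal/mol at B3LYP/def2-SVP, 75.0 kcal/mol at M06-2X/def2-TZVP and 71.4 kcal/mol at ωB97M-V/def2-TZVP.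

The reaction energies come next, in the same order. At the geometry's own level the separation into two fragments comes with a reaction energy of 12.4 kcal/mol in electronic energy between the minima at the two ends of the path at B3LYP-D3(BJ)/def2-SVP in the gas phase. Leaving out the dispersion term, we read a reaction energy of 12.4 kcal/mol in electronic energy between the minima at the two ends of the path at B3LYP/def2-SVP//B3LYP-D3(BJ)/def2-SVP in the gas phase. The third entry is a reaction energy of 14.9 kcal/mol in electronic energy between the minima at the two ends of the path at M06-2X/def2-TZVP//B3LYP-D3(BJ)/def2-SVP in the gas phase. The fourth is a reaction energy of 13.1 kcal/mol in electronic energy between the minima at the two ends of the path at ωB97M-V/def2-TZVP//B3LYP-D3(BJ)/def2-SVP in the gas phase.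

Now the shifts against the geometry's own level. As for the dispersion term, at B3LYP-D3(BJ)/def2-SVP, in electronic energy, the D3(BJ) dispersion term lowers the barrier, counted from the minimum at the reactant end of the path, by 1.3 kcal/mol. For the next level on the board, going from B3LYP-D3(BJ)/def2-SVP to M06-2X/def2-TZVP//B3LYP-D3(BJ)/def2-SVP, in electronic energy in the gas phase, raises the barrier, counted from the minimum at the reactant end of the path, by 7.5 kcal/mol. And for the remaining one, going from B3LYP-D3(BJ)/def2-SVP to ωB97M-V/def2-TZVP//B3LYP-D3(BJ)/def2-SVP, in electronic energy in the gas phase, raises the barrier, counted from the minimum at the reactant end of the path, by 3.8 kcal/mol.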